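The bonds that have to be made and broken can be read off the reaction as drawn: `CC(=O)OC[C:5]1=[CH:6][CH:4]=[CH:3][C@:9]1(C)[CH:7]=O>>CC(=O)OC[C:5]1=[C:9](C)[C@@H:3]([CH:7]=O)[CH:4]=[CH:6]1`. As drawn, from left to right, this step is a [1,5]-sigmatropic shift of an acyl group around a cyclopentadiene ring. C7-C3 forms and C7-C9 breaks. C7 is the carbon of a formyl group, and it keeps its hydrogen and its oxygen on both sides of the arrow. The reactant is a substituted cyclopentadiene, a five-membered carbon ring with two double bonds in it and one saturated ring carbon. The ring runs from C5 to C6, on to C4 and C3, then to C9 and back to C5. Its double bonds join C5 to C6 and C3 to C4. C9 is the saturated atom: a stereocentre with four carbon neighbours, namely C5, C3, a methyl group and the formyl carbon C7. C3, C4 and C6 each bear one hydrogen. C5 bears no hydrogen; it carries a methylene group, and that methylene is tied through oxygen to an acetate ester. Around the ring the bonding changes as well: C6-C5 drops to a single bond, C3-C4 drops to a single bond, C9-C5 rises to a double bond and C4-C6 rises to a double bond. In the product C9 is a ring alkene carbon that bears the methyl group alone, and C3 is the new stereocentre, bearing its hydrogen and the formyl group. The acetate side chain stays on C5. Gas phase, electronic energies, barriers from the reactant at its lowest located minimum; the geometries come from B3LYP-D3(BJ)/def2-SVP. From B3LYP-D3(BJ)/def2-SVP to ωB97M-V/def2-TZVP this step's barrier goes from 14.5 kcal/mol to 15.2 kcal/mol: by +0.7 kcal/mol. Of its class 136 steps are computed alike: for them that move has a median of +2.2 kcal/mol, and eight of ten lie between 0.0 kcal/mol and +3.3 kcal/mol: this step lies inside that span. For a next step of this class computed alike: add the class's median to the barrier at B3LYP-D3(BJ)/def2-SVP and allow for 2.2 kcal/mol: in eight of ten or more of these steps the sum lay that near the barrier at ωB97M-V/def2-TZVP. On this step itself 14.5 kcal/mol with the median added gives 16.7 kcal/mol, 1.5 kcal/mol from the 15.2 kcal/mol at ωB97M-V/def2-TZVP: within that allowance; without the median added the miss is 0.7 kcal/mol; this step is one of the 136 steps counted.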